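`FC(F)(F)/[CH:7]=[CH:4]/[CH:1]=[CH2:5].C[C:6]#[C:9]C#N>>C[C:6]1=[C:9](C#N)[CH2:5][CH:1]=[CH:4][C@@H:7]1C(F)(F)F`

`C/[CH:7]=[CH:4]/[CH:1]=[CH2:5].C[C:6]#[C:9]C#N>>C[C@@H:7]1[CH:4]=[CH:1][CH2:5][C:9](C#N)=[C:6]1C`

Read from left to right, both reactions drawn here are of one class: each is a Diels-Alder reaction with an alkyne as the dienophile.

One group separates the two drawings: the group on C7 is a trifluoromethyl group in the trifluoromethyl member and a methyl group in the methyl member. Everything else in the two reactions is drawn alike, except for the products' handedness at C7, which is arbitrary, as each reaction gives both enantiomers. The diene in each member is the open chain C5, C1, C4, C7, with double bonds C5-C1 and C4-C7 joined by the single bond C1-C4; C5 is a terminal methylene carbon. The partner is one and the same molecule for both members, a nitrile with the triple bond C6-C9, carrying a methyl group on C6 and the cyano group on C9.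

Two new carbon-carbon single bonds form, C5-C9 and C7-C6, in the same step, and no bond breaks. C5-C1 drops to a single bond, C4-C7 drops to a single bond, C1-C4 rises to a double bond, and C9-C6 drops to a double bond. The changed group therefore sits directly on a reacting atom, one that takes a new bond.

Each product is a six-membered carbocycle with the ring atoms C5, C1, C4, C7, C6 and C9. Its ring methylene is C5, and C7 is a stereocentre holding the varied group and one hydrogen.

Every barrier below is an electronic energy in the gas phase; a barrier means, for both members, the height above the separated molecules; both levels use one set of geometries, optimised at B3LYP-D3(BJ)/def2-SVP; which barrier is the lower is said only for gaps over 1.0 kcal/mol.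

The barriers at B3LYP-D3(BJ)/def2-SVP are 18.2 kcal/mol for the trifluoromethyl member and 18.7 kcal/mol for the methyl member; at 0.5 kcal/mol apart the two are too close to call.

For the trifluoromethyl member the barrier at B3LYP-D3(BJ)/def2-TZVP is 22.1 kcal/mol, for the methyl member it is 21.0 kcal/mol: the methyl member has the lower barrier, by 1.1 kcal/mol.

The trifluoromethyl member's barrier moves by +3.9 kcal/mol from B3LYP-D3(BJ)/def2-SVP to B3LYP-D3(BJ)/def2-TZVP, the methyl member's by +2.3 kcal/mol; taken as the methyl member's barrier less the trifluoromethyl member's, the gap is +0.5 kcal/mol at B3LYP-D3(BJ)/def2-SVP and -1.1 kcal/mol at B3LYP-D3(BJ)/def2-TZVP, a move of 1.6 kcal/mol.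

With 215 pairs of 239 reactions of this class counted, the sizes of the moves have these medians: 2.5 kcal/mol for a barrier, 0.2 kcal/mol for a gap; for eight of ten gaps the move is 0.5 kcal/mol or less; of the 138 pairs whose gap is called at B3LYP-D3(BJ)/def2-SVP, the order at B3LYP-D3(BJ)/def2-TZVP is the same in 124, the reverse in none and too close to call in 14; the class's count takes in this pair too.

If a further pair of this class is in question, the gap at B3LYP-D3(BJ)/def2-TZVP is estimated as the gap at B3LYP-D3(BJ)/def2-SVP, plus or minus 0.5 kcal/mol in eight cases of ten; the barriers themselves move at least twice as far: 2.5 kcal/mol in the median against 0.2 kcal/mol; what is counted is what the change of level does to a pair's gap, not the error of either level.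

Here the gap moves by 1.6 kcal/mol, which is beyond the allowance of 0.5 kcal/mol; too close to call at B3LYP-D3(BJ)/def2-SVP, the pair's order is called at B3LYP-D3(BJ)/def2-TZVP: the methyl member has the lower barrier.

How often such an estimate holds was counted on some computed cases of the class; for further cases it may hold less often.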